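What could the forecaster see? Two drawings, the list of bonds that change, and the question. No energy, no length, no bond order. I start from the same place.

The reactant is `C[C:8]1(CO)[NH:5][NH:2]1`. It has a ring of three atoms: C8, N5 and N2. C8 also carries a methyl group and a hydroxymethyl group. Each nitrogen carries a hydrogen. The product is `[H]/[N:2]=[NH+:5]\[C-:8](C)CO`. The ring is gone. C8-N2 breaks. C8 stays joined to N5, and N5 stays joined to N2. As drawn, N5 now has a formal positive charge and C8 a formal negative one. No new bond forms between atoms that were apart.

Now the forecaster's line of thought. The forecaster reasoned that opening the ring would have to be paid for by separating charge with no surrounding medium to help. It thought that the methyl and hydroxymethyl groups would do little for a negative carbon. The forecaster concluded that the open form should lie high and that the barrier should be high as well. The forecaster pictured a transition state that would already carry much of the charge separation. It reasoned that such a step should have a transition state close to the product in look, with the ring bond expected to be stretched a long way beyond its ring value. The position on the path was guessed as late.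

I turn to the geometry. How long is the breaking bond? The optimised structures have C8-N2 at 1.45 Å at the reactant end of the path and C8-N2 at 2.06 Å at the transition state. On that length, the forecast of 2.20 Å for C8-N2 was 0.14 Å too long, which counts as a hit.

Next I ask what is left of the bond. One convention before that: bond orders are Wiberg bond orders in the IAO basis and charges are IAO charges, at B3LYP-D3(BJ)/def2-SVP. The saddle point keeps a C8-N2 bond order of 0.50 at the transition state. Its two neighbours in the ring show a C8-N5 bond order of 1.29 and an N5-N2 bond order of 1.05. The reacting atoms still form a ring of three atoms there. I also note that the path runs in one stage.

Where does the charge go? On N2 I read a charge of -0.35 e on N2 at the reactant end of the path and a charge of -0.49 e on N2 at the transition state. On C8 I read a charge of 0.20 e on C8 at the reactant end of the path and a charge of 0.20 e on C8 at the transition state.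

How far along is the breaking bond? In the calculation, C8-N2 has made 83% of its change in bond order. The blind forecast that the transition state would be late holds: this is a late transition state.

Now the energies. The convention comes in here: unless something else is named, an energy here is an electronic energy at ωB97M-V/def2-TZVP on geometries from B3LYP-D3(BJ)/def2-SVP in the gas phase, and a barrier is counted from the minimum at the reactant end of the path. The two ends of the path are separated by a 9.8 kcal/mol reaction energy in electronic energy between the minima at the two ends of the path at ωB97M-V/def2-TZVP//B3LYP-D3(BJ)/def2-SVP in the gas phase. How high is the climb? With one functional the answer is a 36.2 kcal/mol barrier in electronic energy above the minimum at the reactant end of the path at B3LYP-D3(BJ)/def2-SVP in the gas phase. Another functional on the same geometries yields a 44.3 kcal/mol barrier in electronic energy above the minimum at the reactant end of the path at M06-2X/def2-TZVP//B3LYP-D3(BJ)/def2-SVP in the gas phase. The value I keep is a 41.4 kcal/mol barrier in electronic energy above the minimum at the reactant end of the path at ωB97M-V/def2-TZVP//B3LYP-D3(BJ)/def2-SVP in the gas phase. As for the height, the blind forecast of 40.0 kcal/mol for the barrier in electronic energy above the minimum at the reactant end of the path at ωB97M-V/def2-TZVP//B3LYP-D3(BJ)/def2-SVP in the gas phase was 1.4 kcal/mol too low, which counts as a hit.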